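What do the forming and breaking bonds look like at the transition state of `C1CC2CC[N:4]1C[C@H]2C(c1ccccc1)c1ccccc1.[CH3:2][Br:9]>>c1ccc(C(c2ccccc2)[C@@H]2C[N@+:4]3([CH3:2])CC[C@H]2CC3)cc1.[Br-:9]`, and how high is its barrier? The reacting atom of the substrate is N4, a bridgehead nitrogen bonded to three carbons of a bicyclic cage. One of these three is a methylene carbon, and its neighbour in the ring carries the diphenylmethyl group. In the bromomethane, C2 is a methyl carbon bearing three hydrogens and Br9. N4-C2 forms and C2-Br9 breaks. Two neutral molecules give a cation with a formal positive charge on N4 and a bromide anion. What happens here is a halide displacement at carbon by a tertiary amine.

The forecaster reasoned that the cage ties back its three arms and leaves the lone pair of N4 exposed. It reasoned that N4 should need little reorganisation because it is pyramidal. Bromide was expected to be a good leaving group. The forecaster argued that the cost of separating charge would keep the barrier up. It reasoned that attraction between the two reactants would bring the figure down. The forecaster expected C2-Br9 to be stretched well beyond its normal length because bromide would have to carry negative charge at the transition state. It expected N4-C2 at the saddle point to be somewhat longer than the product bond.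

Now the carbon-bromine bond. The calculation places C2-Br9 at 1.94 Å at the start of the path and C2-Br9 at 2.43 Å at the saddle point. The forecast of 2.47 Å for C2-Br9 ended up 0.04 Å too long. The new bond appears with N4-C2 measuring 1.97 Å in the transition structure, beside N4-C2 at 1.50 Å at the product end of the path. The blind guess of 2.08 Å for N4-C2 in the transition structure ended up 0.11 Å too long.

Bond orders (Wiberg) and charges come from GFN2-xTB. On that scale the saddle point has a bond order of 0.35 for N4-C2 at the saddle and a bond order of 0.59 for C2-Br9. Which partner gives electrons? The substrate has given up charge at the transition state, and the bromomethane has taken up charge at the saddle point.

What is the barrier? The neural network potential OrbMol v2 gave coordinates and energies. The zero is the separated molecules, in gas-phase electronic energy, if nothing else is said. The calculation arrives at a barrier that comes to 19.9 kcal/mol. The blind forecast of 12.0 kcal/mol for the barrier ended up 7.9 kcal/mol too low. The path started from one initial conformer. The potential imitates ωB97M-V/def2-TZVPD.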